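Which groups sit on the reacting atoms? One molecule is the nitrone `CC/[N+:1]([O-:7])=[CH:2]/c1ccccc1`. Its N1 carries an ethyl group and a formal positive charge, O7 carries a formal negative charge, and C2, double-bonded to N1, bears one hydrogen and a phenyl ring. The other molecule is the alkyne `CO[C:5]#[CH:8]`. Its C5 bears a methoxy group and its C8 bears one hydrogen, and the two ends of the triple bond are therefore different.

What can these two molecules make? The atoms C2, N1 and O7 can close a ring of five atoms over the two alkyne carbons, and the alkyne can lie either way round. On the path named substituted carbon at oxygen, C2-C8 forms and O7-C5 forms: `CC/[N+:1]([O-:7])=[CH:2]/c1ccccc1.CO[C:5]#[CH:8]>>CC[N:1]1[O:7][C:5](OC)=[CH:8][C@H:2]1c1ccccc1`. On the path named substituted carbon at carbon, C2-C5 forms and O7-C8 forms: `CC/[N+:1]([O-:7])=[CH:2]/c1ccccc1.CO[C:5]#[CH:8]>>CC[N:1]1[O:7][CH:8]=[C:5](OC)[C@@H:2]1c1ccccc1`. On both paths C2-N1 drops to a single bond and C5-C8 drops from a triple to a double bond. Each product keeps the phenyl ring on C2, the ethyl group on N1 and the methoxy group on C5. What differs is the ring neighbour of C5: O7 on one path, C2 on the other.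

Which way round should the alkyne lie? The forecaster reasoned that the methoxy group would make the alkyne rich in electrons. It reasoned that the pairing to watch would be the filled orbital of the alkyne with the empty orbital of the nitrone. The largest lobes should lie on C8 and on C2, and matching them would join C2 to C8 and O7 to C5. The forecaster thought that the negatively charged O7 would be the natural partner for the methoxy-bearing C5. The forecaster argued that the carbon end of the nitrone would have little room beside its phenyl ring, and that C5 with its methoxy group should go to the open oxygen end. The forecaster expected that the path of the substituted carbon at oxygen would have the lower barrier, and that the two arguments together would give a clear gap between the paths.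

Unless something else is named, an energy here is an electronic energy at ωB97M-V/def2-TZVP on geometries from B3LYP-D3(BJ)/def2-SVP in the gas phase and a barrier is counted from the separated molecules. The blind forecast that the substituted carbon at oxygen path would have the lower barrier holds: the barrier in electronic energy above the separated molecules at ωB97M-V/def2-TZVP//B3LYP-D3(BJ)/def2-SVP in the gas phase on the substituted carbon at carbon path, 17.3 kcal/mol, is higher than that on the substituted carbon at oxygen path, 15.1 kcal/mol. As for the size of the gap, the blind forecast of 4.0 kcal/mol for the gap by which the substituted carbon at oxygen path would lie below the other, both barriers taken in electronic energy above the separated molecules at ωB97M-V/def2-TZVP//B3LYP-D3(BJ)/def2-SVP in the gas phase, came out 1.8 kcal/mol too large, which counts as a hit.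

Where does that leave the two paths? In the calculation, the barrier in electronic energy above the separated molecules at ωB97M-V/def2-TZVP//B3LYP-D3(BJ)/def2-SVP in the gas phase of the substituted carbon at oxygen path lies 2.2 kcal/mol below that of the substituted carbon at carbon path, and the substituted carbon at oxygen path is favoured over the substituted carbon at carbon path, of the paths computed. For comparison, the barrier in electronic energy above the separated molecules at B3LYP-D3(BJ)/def2-SVP in the gas phase on the substituted carbon at oxygen path, 10.5 kcal/mol, is lower than that on the substituted carbon at carbon path, 13.3 kcal/mol. Next stand the two products, where the reaction energy in electronic energy between the separate, relaxed molecules of the two sides at ωB97M-V/def2-TZVP//B3LYP-D3(BJ)/def2-SVP in the gas phase on the substituted carbon at carbon path, -49.8 kcal/mol, is higher than that on the substituted carbon at oxygen path, -55.5 kcal/mol.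

What do the two transition states look like? The charges are IAO charges and the bond orders are of Wiberg's kind, in the IAO basis, at B3LYP-D3(BJ)/def2-SVP. In both transition states, the reacting atoms form a ring of five atoms. One optimised structure has C2-C8 at 2.17 Å and O7-C5 at 2.16 Å at the transition state of the substituted carbon at oxygen path. The other has C2-C5 at 2.15 Å and O7-C8 at 2.14 Å at the transition state of the substituted carbon at carbon path. The transition state is early in both paths.

Where do the two structures part in their charges? At the nitrone carbon, the charge on C2 at the transition state of the substituted carbon at carbon path, -0.04 e, is more negative than that at the transition state of the substituted carbon at oxygen path, -0.01 e. The alkyne carbons of one path carry 0.20 e on C5 at the transition state of the substituted carbon at oxygen path and -0.35 e on C8. Those of the other path carry 0.10 e on C5 at the transition state of the substituted carbon at carbon path and -0.27 e on C8. At the nitrone oxygen, the charge on O7 at the transition state of the substituted carbon at oxygen path, -0.48 e, is more negative than that at the transition state of the substituted carbon at carbon path, -0.42 e.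

Does the charge on O7 at the transition state go along with the barrier in this pair?

In this pair the lower barrier in electronic energy above the separated molecules at ωB97M-V/def2-TZVP//B3LYP-D3(BJ)/def2-SVP in the gas phase goes with the more negative charge on O7 at the transition state.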